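`N#CC/[C:9]([CH2:3]C#N)=[O+:8]/[O-:2]`

Bonds to make and break, H3-O2 and H3-C3, in the reaction as drawn: `N#CC/[C:9]([CH2:3]C#N)=[O+:8]/[O-:2]>>N#CC/[C:9](=[CH:3]/C#N)[O:8][OH:2]`. The step drawn here, read from left to right, is a 1,4-shift of a hydrogen from the syn alkyl group of a carbonyl oxide to its end oxygen. Reactant `N#CC[C:9]([CH2:3]C#N)=[O+:8][O-:2]`: a carbonyl oxide, with C9 double-bonded to O8, the formal plus charge on O8 and the formal minus charge on the terminal O2. C9 bears two cyanomethyl groups. C3 is the methylene carbon of one of them: it holds H3, a second hydrogen and a cyano group. Product `N#C/[CH:3]=[C:9](/CC#N)[O:8][OH:2]`: a hydroperoxide with no formal charges. H3-O2 forms on the end oxygen and H3-C3 breaks. C3-C9 rises to a double bond, and C9-O8 drops to a single bond. In the product, C3 holds one hydrogen and its cyano group, and C9 holds O8 and the other cyanomethyl group. Every barrier is taken from the reactant at its lowest located minimum; barriers are told in electronic energy, at B3LYP-D3(BJ)/def2-SVP; nothing was optimised in a solvent model: the gas-phase geometries are kept, and the energy in such a model is computed on them as they are. The barrier of this step is 16.6 kcal/mol in the gas phase, 16.8 kcal/mol in a conductor-like polarizable continuum model of toluene; that makes a shift of +0.2 kcal/mol. Among the steps counted for the class, 62 in all, the shifts centre on a median of +1.0 kcal/mol, with eight of ten inside +0.5 kcal/mol to +1.6 kcal/mol; this step belongs to those counted and lies below that span. Should a further step of the class come up, the class's rule gives that step's barrier in the conductor-like model of toluene as the one in the gas phase plus 1.0 kcal/mol; the margin on that is 0.6 kcal/mol, the span's greatest distance from the median; the margin is as wide as the shift scatters in the class and says nothing of a model's accuracy; more than half of the median shift is margin here (0.6 kcal/mol of 1.0 kcal/mol): the direction carries to a further step, the size much less so. Carried out on this step, the rule gives 16.6 kcal/mol plus 1.0 kcal/mol, that is 17.6 kcal/mol; in the conductor-like model of toluene the calculation finds 16.8 kcal/mol, so that 0.8 kcal/mol lies between the two, outside the margin; the barrier in the gas phase, left as it is, lies 0.2 kcal/mol from the value computed in the conductor-like model of toluene: nearer than the rule's estimate.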